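A: Take the structures as drawn. The reactant is `CC(=O)N(C)CC(N)=O`, with labels `C[C:7](=O)[N:9](C)C[C:2](N)=[O:1]`. N9 is an amide nitrogen: it carries a methyl group, the acetyl carbon C7 and a methylene group. That methylene leads to C2, the carbon of a primary amide, which holds an amino group and the carbonyl oxygen O1.

B: And the product?

A: `C[C:7](=O)[O:1][C:2]1(N)C[N:9]1C`. There N9, the methylene carbon and C2 make a three-membered ring. C2 keeps its amino group and now bears an acetoxy group through O1.

B: Then name the bonds.

A: N9-C2 forms and closes that small ring. C7-O1 forms, which hands the acetyl group to the oxygen. N9-C7 breaks. C2-O1 drops to a single bond.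

B: The acetyl carbon C7 keeps its own carbonyl oxygen and its methyl group throughout?

A: Yes, both are drawn unchanged on either side of the arrow.

B: How are the reacting atoms arranged at the saddle point?

A: N9, C2, O1 and C7 form a ring of four atoms there.

B: Now the questions. How high is the barrier where the geometries were found? What do the other levels give on those same geometries? How far does the number move from one level to the next?

A: The convention comes before any energy: the level is B3LYP-D3(BJ)/def2-SVP in the gas phase and the energies are given in electronic energy, unless something else is named; a barrier is counted from the minimum at the reactant end of the path.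

B: Go on, the barriers.

A: Taking the levels one after another, on the geometries optimised at B3LYP-D3(BJ)/def2-SVP, the saddle point's and those of the minima on both sides, the barrier in electronic energy above the minimum at the reactant end of the path in the gas phase comes to 70.9 kcal/mol at B3LYP-D3(BJ)/def2-SVP, 70.8 kcal/mol at B3LYP/def2-SVP, 68.5 kcal/mol at M06-2X/def2-TZVP and 68.5 kcal/mol at ωB97M-V/def2-TZVP.

B: And what of the reaction energy?

A: Where the geometries were optimised, the step has a reaction energy in electronic energy between the minima at the two ends of the path at B3LYP-D3(BJ)/def2-SVP in the gas phase that comes to 41.1 kcal/mol.

B: The same without the dispersion term in the name?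

A: The single points yield a reaction energy in electronic energy between the minima at the two ends of the path at B3LYP/def2-SVP//B3LYP-D3(BJ)/def2-SVP in the gas phase that comes to 39.8 kcal/mol.

B: The two levels with the other basis set?

A: One of them returns a reaction energy in electronic energy between the minima at the two ends of the path at M06-2X/def2-TZVP//B3LYP-D3(BJ)/def2-SVP in the gas phase that comes to 33.5 kcal/mol. From the other comes a reaction energy in electronic energy between the minima at the two ends of the path at ωB97M-V/def2-TZVP//B3LYP-D3(BJ)/def2-SVP in the gas phase that comes to 35.7 kcal/mol.

B: Then the shifts of the barrier, in the same order.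

A: To begin, in electronic energy in the gas phase, the change from B3LYP-D3(BJ)/def2-SVP to B3LYP/def2-SVP//B3LYP-D3(BJ)/def2-SVP moves the barrier, counted from the minimum at the reactant end of the path, by 0.1 kcal/mol, which counts as about the same.

B: Next level.

A: Here, in electronic energy in the gas phase, the change from B3LYP-D3(BJ)/def2-SVP to M06-2X/def2-TZVP//B3LYP-D3(BJ)/def2-SVP lowers the barrier, counted from the minimum at the reactant end of the path, by 2.4 kcal/mol.

B: And the remaining one?

A: For that one, in electronic energy in the gas phase, the change from B3LYP-D3(BJ)/def2-SVP to ωB97M-V/def2-TZVP//B3LYP-D3(BJ)/def2-SVP lowers the barrier, counted from the minimum at the reactant end of the path, by 2.5 kcal/mol.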